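I start with what is drawn. In `C[SiH:9](C)[O:7]/[CH:3]=[CH:4]\[CH:6]=[N:2]\c1ccccc1`, silicon sits on O7 and a phenyl group sits on N2. In `COC(/[N:2]=[CH:6]/[CH:4]=[CH:3]\[O:7][SiH:9](C)C)OC`, silicon again sits on O7, and N2 carries a dimethoxymethyl group. That group is one carbon bearing two methoxy groups. Silicon carries two methyl groups and a hydrogen in both reactants. The chain runs O7, C3, C4, C6, N2. The varied group stands directly on N2, a reacting atom. N2-Si9 forms and O7-Si9 breaks. C3-O7 rises to a double bond and C4-C3 drops to a single bond. C6-C4 rises to a double bond and N2-C6 drops to a single bond.

What should the change on N2 do? The forecaster reasoned that the phenyl ring would conjugate with the carbon-nitrogen double bond in the reactant. It thought that this would stabilise the reactant. It reasoned that the ring would also leave N2 less willing to donate into silicon. The forecaster pictured that conjugation as partly interrupted in the cyclic transition state. The dimethoxymethyl group should offer no such conjugation. The forecaster argued that an alkyl-type nitrogen would stay the better donor toward silicon. A methoxy oxygen might also help organise the cyclic arrangement. The forecaster expected the dimethoxymethyl member to have the lower barrier. It guessed a definite gap between the two barriers as well.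

Unless something else is named, an energy here is an electronic energy at ωB97M-V/def2-TZVP on geometries from B3LYP-D3(BJ)/def2-SVP in the gas phase, and a barrier is counted from the reactant at its lowest located minimum. The blind forecast that the dimethoxymethyl member would have the lower barrier holds: the barrier in electronic energy above the reactant at its lowest located minimum at ωB97M-V/def2-TZVP//B3LYP-D3(BJ)/def2-SVP in the gas phase for the phenyl member, 6.5 kcal/mol, is higher than that for the dimethoxymethyl member, 5.2 kcal/mol. On the size of the gap, the blind forecast of 2.0 kcal/mol for the gap by which the dimethoxymethyl member would lie below the other, both barriers taken in electronic energy above the reactant at its lowest located minimum at ωB97M-V/def2-TZVP//B3LYP-D3(BJ)/def2-SVP in the gas phase, came out 0.7 kcal/mol too large, which counts as a hit. I take the step from one member to the other: the barrier in electronic energy above the reactant at its lowest located minimum at ωB97M-V/def2-TZVP//B3LYP-D3(BJ)/def2-SVP in the gas phase of the dimethoxymethyl member lies 1.3 kcal/mol below that of the phenyl member.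

Now the two saddle points. The bond orders are of Wiberg's kind, in the IAO basis and the charges are IAO charges, at B3LYP-D3(BJ)/def2-SVP. The transition state is central in both members. The varied group stands on N2. I take N2-Si9 and then O7-Si9. At the transition state of the phenyl member, O7-Si9 is less advanced than N2-Si9. At the transition state of the dimethoxymethyl member, O7-Si9 is less advanced than N2-Si9.

What charge sits on N2 at the saddle point? The charge on N2 at the transition state of the dimethoxymethyl member, -0.31 e, is more negative than that at the transition state of the phenyl member, -0.28 e. I move on from N2: the two members are about the same in the mean share of their change in bond order that the two forming and breaking bonds have made, the charge on O7, the charge on Si9 and the synchronicity, all at the transition state.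

Where does each step end? The reaction energy in electronic energy between the separate, relaxed molecules of the two sides at ωB97M-V/def2-TZVP//B3LYP-D3(BJ)/def2-SVP in the gas phase for the dimethoxymethyl member, 0.0 kcal/mol, is lower than that for the phenyl member, 2.3 kcal/mol.

One last check on the two barriers: the barrier in electronic energy above the reactant at its lowest located minimum at B3LYP-D3(BJ)/def2-SVP in the gas phase for the phenyl member, 7.0 kcal/mol, is higher than that for the dimethoxymethyl member, 4.6 kcal/mol.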